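In the reactant `C#[C:9][CH2:3][N:1](N)C(=C)C` the nitrogen N1 carries three groups: an amino group, an isopropenyl group and the methylene carbon C3. C3 in turn holds C9, the inner carbon of a terminal alkyne, so N1 and C9 are both neighbours of C3 and are themselves unbonded. In the product `C#[C:9][N@+:1](N)(C(=C)C)[CH2-:3]` the alkynyl group stands on nitrogen. N1 then has four substituents and a formal positive charge, while C3 remains attached to N1 alone as a methylene carbon with a formal negative charge. Two bonds change: N1-C9 forms and C3-C9 breaks. The alkynyl group thus moves from C3 to the adjacent N1, and at the saddle point the reacting atoms N1, C3 and C9 form a ring of three atoms. The amino group, the isopropenyl group and the triple bond are drawn alike on both sides of the arrow.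

The product as drawn separates formal charges on two adjacent atoms that were neutral in the reactant. How high is the barrier of such a shift, and how much does the number move when the same geometries are evaluated at other levels? For what comes next, the level is B3LYP-D3(BJ)/def2-SVP in the gas phase and the energies are given in electronic energy, unless something else is named; a barrier is counted from the minimum at the reactant end of the path. As for the barrier of this shift, on the geometries optimised at B3LYP-D3(BJ)/def2-SVP, the saddle point's and those of the minima on both sides, the barrier in electronic energy above the minimum at the reactant end of the path in the gas phase comes to 93.3 kcal/mol at B3LYP-D3(BJ)/def2-SVP, 94.6 kcal/mol at B3LYP/def2-SVP and 93.8 kcal/mol at M06-2X/def2-TZVP.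

What energy separates the two minima? At the geometry's own level the calculation gives an 86.8 kcal/mol reaction energy in electronic energy between the minima at the two ends of the path at B3LYP-D3(BJ)/def2-SVP in the gas phase. With the dispersion term left out it gives an 88.5 kcal/mol reaction energy in electronic energy between the minima at the two ends of the path at B3LYP/def2-SVP//B3LYP-D3(BJ)/def2-SVP in the gas phase. The third level yields an 84.2 kcal/mol reaction energy in electronic energy between the minima at the two ends of the path at M06-2X/def2-TZVP//B3LYP-D3(BJ)/def2-SVP in the gas phase.

There remain the shifts of the barrier against the geometry's own level. As for the dispersion term, at B3LYP-D3(BJ)/def2-SVP, in electronic energy, the D3(BJ) dispersion term lowers the barrier, counted from the minimum at the reactant end of the path, by 1.4 kcal/mol. As for the third level, set against B3LYP-D3(BJ)/def2-SVP, M06-2X/def2-TZVP//B3LYP-D3(BJ)/def2-SVP moves the barrier, counted from the minimum at the reactant end of the path, by 0.6 kcal/mol, which counts as about the same, both in electronic energy in the gas phase.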